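Let us put the step on the board and read it slowly: `C[C:8]1=[C:6](c2cccc([N+](=O)[O-])c2)[CH2:9]C[CH2:5]1>>C[C:8]1=[CH:5]C[CH:9]=[C:6]1c1cccc([N+](=O)[O-])c1.[H][H]`.

We start with what stands on the ring. It is a five-membered ring of carbon atoms with one double bond, C6-C8. On C8 sits a methyl group. On C6 sits a phenyl ring that carries a nitro group in the meta position. Neither substituent changes between the two sides of the drawing. Next to C8 in the ring stands C5, next to C6 stands C9, and each of these two is a methylene carbon. One unlabelled methylene carbon bridges C5 and C9, and it remains a methylene carbon on the product side. H5 sits on C5 and H9 sits on C9, so the two hydrogens that end up bonded to each other start on the two carbons that flank the double bond.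

As drawn, from left to right, this step is a loss of dihydrogen from a five-membered ring (a 1,4-elimination across the ring).

Reading the two sides against each other, H9-H5 forms, H9-C9 breaks and C5-H5 breaks. The double bonds move as well: C6-C8 drops to a single bond, C9-C6 rises to a double bond and C8-C5 rises to a double bond.

We need two conventions for the walk along the path. By bond order is meant the Wiberg bond order in the IAO basis. Unless something else is named, barriers are counted from the minimum at the reactant end of the path and given in electronic energy, in the gas phase, at B3LYP-D3(BJ)/def2-SVP.

Along the path we keep our eyes on H9-H5, H9-C9 and C5-H5. The point at 8% of the stretch of the path in which the bonds change has an electronic energy at B3LYP-D3(BJ)/def2-SVP in the gas phase of 31.9 kcal/mol above the minimum at the reactant end of the path, with 1.50 Å for H9-H5 (bond order 0.06), 1.23 Å for H9-C9 (0.85), 1.24 Å for C5-H5 (0.83).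

Where does the transition state lie? 41% of the stretch of the path in which the bonds change lies before the transition state.

And how far have the bond changes come there? Judged by how far the bond changes have come at the transition state, 55% on average (under 40% early, over 60% late), the transition state is central; the per cent of the stretch says where it lies on the way, which is another measure.

How high is that saddle point? In the calculation the climb comes out as a 61.1 kcal/mol barrier in electronic energy above the minimum at the reactant end of the path at B3LYP-D3(BJ)/def2-SVP in the gas phase. Beside it stands a 64.7 kcal/mol barrier in electronic energy above the minimum at the reactant end of the path at ωB97M-V/def2-TZVP//B3LYP-D3(BJ)/def2-SVP in the gas phase.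

Now the two bonds to carbon, one on each side of the ring. Do C5-H5 and H9-C9 change together or one after the other? Along the path C5-H5 and H9-C9 change together.

Which of the two has come further at the transition state? C5-H5 and H9-C9 are about equally far along at the transition state.

Past the saddle point we return to H9-H5, H9-C9 and C5-H5, near the close of the stretch. The point at 93% of the stretch of the path in which the bonds change has an electronic energy at B3LYP-D3(BJ)/def2-SVP in the gas phase of 45.2 kcal/mol above the minimum at the reactant end of the path, with 0.77 Å for H9-H5 (bond order 0.91), 2.10 Å for H9-C9 (0.05), 2.12 Å for C5-H5 (0.05).

At 93% of that stretch the path is not yet at its end: the energy there lies 12.9 kcal/mol above the minimum at the product end of the path. For the whole step the calculation gives a reaction energy that comes to 32.3 kcal/mol in electronic energy between the minima at the two ends of the path at B3LYP-D3(BJ)/def2-SVP in the gas phase.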